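I take the step as drawn: `CN(C)C(=O)[C@@]1(C)C[C@:4]2(C)[N:3]=[N:7][C@H:2]1[N:6]=[N:8]2>>CN(C)C(=O)[C@@]1(C)C[C:4](C)=[N:3][N:7]=[CH:2]1.[N:6]#[N:8]`. The step drawn here, read from left to right, is a retro-Diels-Alder loss of dinitrogen from the bicyclic adduct of an azine and an alkene.

The forecaster's opening thought was that this step should be strongly exothermic. It reasoned that the products would gain a very strong nitrogen-nitrogen triple bond and a conjugated azine fragment.

I stop there and read the drawing for myself. C4 carries a methyl group and is bonded to N3, N8 and a methylene carbon. C2 carries a hydrogen and is bonded to N7, N6 and the quaternary carbon with the dimethylamide group. Two nitrogen-nitrogen double bonds bridge C4 and C2: one is N7-N3, the other N8-N6. C4-N8 breaks. N6-C2 breaks. That frees the N8-N6 unit as `[N:6]#[N:8]`, and N8-N6 rises to a triple bond. C4-N3 rises to a double bond. C2-N7 rises to a double bond. N7-N3 drops to a single bond. The ring left behind in `CC1=NN=C[C@@](C)(C(=O)N(C)C)C1` has six members. That settles the bookkeeping.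

Now the height of the climb, as the forecaster saw it. The forecaster judged that the barrier should be low. It reasoned that both breaking bonds would be weak carbon-nitrogen single bonds next to azo groups. It also argued that developing conjugation should stabilise the transition state.

Then the lengths. To the forecaster the two breaking bonds were not equivalent. The forecaster reasoned that quaternary C4, with its methyl group, could better carry partial radical or cationic character as its bond stretched. It expected C4-N8 to be stretched further than N6-C2 at the transition state.

Last, the place of the saddle on the path. The forecaster concluded that a large exothermicity and a low barrier should put the transition state early. It pictured the leaving nitrogen unit still short of a free triple bond.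

Now I go to the calculation, one question at a time. I begin with the energy. Barriers are counted from the minimum at the reactant end of the path; unless something else is named they are given in electronic energy, in the gas phase, at ωB97M-V/def2-TZVP//B3LYP-D3(BJ)/def2-SVP. For this step the calculation arrives at a barrier in electronic energy above the minimum at the reactant end of the path at ωB97M-V/def2-TZVP//B3LYP-D3(BJ)/def2-SVP in the gas phase that comes to 12.4 kcal/mol. The blind forecast of 20.0 kcal/mol for the barrier in electronic energy above the minimum at the reactant end of the path at ωB97M-V/def2-TZVP//B3LYP-D3(BJ)/def2-SVP in the gas phase was 7.6 kcal/mol too high. Across the whole step I then have a reaction energy in electronic energy between the minima at the two ends of the path at ωB97M-V/def2-TZVP//B3LYP-D3(BJ)/def2-SVP in the gas phase that comes to -43.4 kcal/mol.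

I move on to the geometry, one breaking bond at a time. The optimised structure starts with C4-N8 at 1.48 Å at the reactant end of the path. The saddle point of the path has C4-N8 at 1.83 Å at the transition state. The forecast of 2.15 Å for C4-N8 was 0.32 Å too long.

The other bond is next. The optimised structure starts with N6-C2 at 1.47 Å at the reactant end of the path. The saddle point of the path has N6-C2 at 1.79 Å at the transition state. The forecast of 1.95 Å for N6-C2 was 0.16 Å too long. I set the two side by side: C4-N8 at the transition state, 1.83 Å, is longer than N6-C2, 1.79 Å.

How far have the bonds come? The bond orders are of Wiberg's kind, in the IAO basis and the charges are IAO charges, at B3LYP-D3(BJ)/def2-SVP. The two breaking bonds show a bond order of 0.54 for C4-N8 at the transition state and a bond order of 0.58 for N6-C2. Around them I find a bond order of 1.25 for C4-N3, a bond order of 2.34 for N8-N6 and a bond order of 1.27 for C2-N7. The remaining bridge shows a bond order of 1.54 for N7-N3.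

I follow the path itself now. Along the path the bonds change in one stage, and along the path C4-N8 and N6-C2 change together. C4-N8 stands at 44% of its change in bond order at the transition state, and N6-C2 stands at 41% of its change in bond order. C4-N8 and N6-C2 are about equally far along at the transition state. On average the two breaking bonds stand at 42% of their change in bond order at the transition state. The blind forecast that the transition state would be early does not hold: the transition state is central.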